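Which number is "the barrier" of this step, when one saddle point can be quoted in several ways?

Start with the bonds in `N#C[C:7]1=[C:9](C#N)[C@H:11]2[CH2:10][CH2:2][C@@H:3]1[CH:4]=[C:8]2c1ccccc1>>N#C[c:7]1[c:9](C#N)[cH:11][c:8](-c2ccccc2)[cH:4][cH:3]1.[CH2:10]=[CH2:2]`: C11-C10 and C3-C2 have to break. These are the two links that tie the bridge of C10 and C2 to the rest of the bicyclic framework. C2 and C10 leave as ethene, and C2-C10 rises to a double bond. What stays behind is the ring of C3, C4, C8, C11, C9 and C7. It bears cyano groups on C7 and C9 and a phenyl group on C8, and in the product it is a benzene ring. C11-C9, C11-C8, C7-C3 and C3-C4 each gain double-bond character.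

The step drawn here, read from left to right, is a retro-Diels-Alder loss of an alkene from a bicyclooctadiene to an arene.

So far we have only read the structures, and the questions are still open. From where is the climb counted? What do other levels make of the same geometries? And where does the step end in energy?

So that we mean the same thing, unless something else is named, an energy here is an electronic energy at ωB97M-V/def2-TZVP on geometries from B3LYP-D3(BJ)/def2-SVP in the gas phase, and a barrier is counted from the reactant at its lowest located minimum. The saddle point of this step carries a 36.6 kcal/mol barrier in electronic energy above the reactant at its lowest located minimum at ωB97M-V/def2-TZVP//B3LYP-D3(BJ)/def2-SVP in the gas phase. That is the number we start from.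

Now the zero. The step starts from a single molecule, so there are no separated partners and no complex to choose between. The path itself offers a starting point of its own, and there the calculation places a 36.6 kcal/mol barrier in electronic energy above the minimum at the reactant end of the path at ωB97M-V/def2-TZVP//B3LYP-D3(BJ)/def2-SVP in the gas phase.

Next, hold the geometries still and change the method behind the energy. On the geometries optimised at B3LYP-D3(BJ)/def2-SVP, the saddle point's and those of the minima on both sides, the barrier in electronic energy above the reactant at its lowest located minimum in the gas phase comes to 30.8 kcal/mol at B3LYP-D3(BJ)/def2-SVP, 33.5 kcal/mol at M06-2X/def2-TZVP, 39.6 kcal/mol at ωB97X-D/def2-SVP and 36.6 kcal/mol at ωB97M-V/def2-TZVP. Each of these numbers belongs to one and the same saddle point, and each is a correct way to quote its barrier. Now read them against the level that made the geometries. Going from B3LYP-D3(BJ)/def2-SVP to M06-2X/def2-TZVP//B3LYP-D3(BJ)/def2-SVP, in electronic energy in the gas phase, raises the barrier, counted from the reactant at its lowest located minimum, by 2.7 kcal/mol. Going from B3LYP-D3(BJ)/def2-SVP to ωB97X-D/def2-SVP//B3LYP-D3(BJ)/def2-SVP, in electronic energy in the gas phase, raises the barrier, counted from the reactant at its lowest located minimum, by 8.8 kcal/mol.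

That leaves the end of the path, with the arene and ethene in place of the bicyclic reactant. The step ends with a -0.2 kcal/mol reaction energy in electronic energy between the minima at the two ends of the path at B3LYP-D3(BJ)/def2-SVP in the gas phase. The calculation also reports a 3.1 kcal/mol reaction energy in electronic energy between the minima at the two ends of the path at ωB97M-V/def2-TZVP//B3LYP-D3(BJ)/def2-SVP in the gas phase.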